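The nitro member: `[N-:1]=[N+:6]=[O:7].C/[CH:5]=[CH:8]\[N+](=O)[O-]>>C[C@@H:5]1[N:1]=[N:6][O:7][C@@H:8]1[N+](=O)[O-]`

The cyanomethyl member: `[N-:1]=[N+:6]=[O:7].C/[CH:5]=[CH:8]\CC#N>>C[C@@H:5]1[N:1]=[N:6][O:7][C@@H:8]1CC#N`

The two reactions drawn here belong to one class: read from left to right, each is a 1,3-dipolar cycloaddition of nitrous oxide to an alkene.

The single change between the two structures lies on C8: the nitro member carries a nitro group there, bonded through its nitrogen, and the cyanomethyl member carries a methylene carbon that bears a cyano group. C8 is itself a reacting atom, one that gains a bond. Each alkene has C5 as its other double-bonded carbon, and C5 carries a methyl group. Nitrous oxide is the same in both members, an open chain of three atoms with N6 in the centre, N1 at one end and O7 at the other. In both reactions two bonds form, O7-C8 and N1-C5, and no bond breaks as drawn. O7-N6 drops to a single bond, and C8-C5 drops to a single bond. Each product is a neutral five-membered ring of C5, N1, N6, O7 and C8, with a double bond between the two nitrogens.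

Both kinds of energy are computed on one set of geometries, optimised at B3LYP-D3(BJ)/def2-SVP, with the harmonic frequencies from there; for either member a barrier is the height above the separated molecules; every barrier below is computed at B3LYP-D3(BJ)/def2-SVP in the gas phase; a gap is called only where it is larger than 1.0 kcal/mol; for the free energies every molecule counts as an ideal gas at 1 atm and 298.15 K; at the saddle point the two molecules move as one: of two molecules' translation and rotation only one molecule's is left, and the free energy counts that loss where the electronic energy does not.

The nitro member comes to a barrier of 27.6 kcal/mol in electronic energy, the cyanomethyl member to one of 23.3 kcal/mol; the gap is 4.3 kcal/mol, and the lower barrier is the cyanomethyl member's.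

In free energy one finds a barrier of 40.0 kcal/mol for the nitro member and of 35.7 kcal/mol for the cyanomethyl member: the cyanomethyl member has the lower barrier, by 4.3 kcal/mol.

From electronic energy to free energy the nitro member's barrier moves by +12.4 kcal/mol and the cyanomethyl member's by +12.4 kcal/mol: taken as the cyanomethyl member's barrier less the nitro member's, the gap is -4.3 kcal/mol before the change and after, the same to the tenth.

Among 245 counted pairs that 216 reactions of the class form, a gap moves by 0.3 kcal/mol in the median where a barrier moves by 12.1 kcal/mol (sizes alone), and by 0.6 kcal/mol or less in eight pairs of ten; taken over the 136 pairs whose gap is called in electronic energy: the same order in free energy in 116, the other order in none, too close to call in 20; this pair is among those counted.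

Turning to a further pair of the class, take the gap in electronic energy as the estimate of the gap in free energy, usually to within 0.6 kcal/mol; a single barrier is another matter: its median move, 12.1 kcal/mol, is at least twice the gap's, 0.3 kcal/mol; none of these numbers says how accurate the harmonic treatment is.

With 0.0 kcal/mol, the move of this pair's gap lies within the allowance of 0.6 kcal/mol; the pair's order holds: the cyanomethyl member has the lower barrier in electronic energy and in free energy.

How often such an estimate holds was counted on some computed cases of the class; for further cases it may hold less often.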